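Take the step `n1n(c2nc(c(c(c2c1)N)C(OC[CH:4]=[CH2:2])=O)C)CCC1CC1.[C:9](#[N+:5][O-:3])c1ccc(cc1)F>>c1(C)c(C(=O)OC[C@@H:4]2[O:3][N:5]=[C:9]([CH2:2]2)c2ccc(cc2)F)c(N)c2c(n(nc2)CCC2CC2)n1`: which new bond has come further at the saddle point?

As drawn, the step is a cycloaddition of a nitrile oxide to a terminal alkene.

Let us read the drawing slowly. In the substrate, C2 and C4 are the alkene carbons. C2 is the terminal methylene end, and C4 carries the methylene group that ties it to the ester oxygen. The ester group is joined to C4 through that methylene group, so none of the substrate's ring atoms is bonded to a reacting atom. In the fluorophenyl nitrile oxide, C9 bears the fluorophenyl ring and is triply bonded to N5, and N5 carries O3, which has the negative formal charge.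

On the board we mark what changes. C2-C9 forms, and C4-O3 forms. C2-C4 becomes single. C9-N5 is drawn triple in the reactant and double in the product, where a new five-membered ring stands.

So we have our questions. How long are C2-C9 and C4-O3 in the transition structure? How much bond order do the reactant bonds keep there? The neural network potential OrbMol v2 provided the geometries and energies. The potential aims to copy ωB97M-V/def2-TZVPD. Geometries and energies both carry a correction from a small network trained on related steps at the potential's target DFT level.

The saddle point shows 2.17 Å for C2-C9 and 2.28 Å for C4-O3 at the transition state. Beside these we write C2-C9 at 1.51 Å at the path's end and C4-O3 at 1.44 Å in the path's last minimum.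

Before we go on, GFN2-xTB provided the Wiberg bond orders and the charges. The new bonds show a bond order of 0.27 for C2-C9 in the transition state and a bond order of 0.19 for C4-O3. Next on the board come a bond order of 1.69 for C2-C4, a bond order of 2.05 for C9-N5 and a bond order of 1.40 for N5-O3.

Which partner gives electrons here? In the calculation, the substrate has given up electron density at the saddle point, and the fluorophenyl nitrile oxide has taken up electron density at the transition state.

How high is the climb, and where does the step finish? We turn to energy, and the measure is gas-phase electronic energy, from the isolated molecules. The computation gives an 8.2 kcal/mol barrier. Across the whole step we find a reaction energy that comes to -54.6 kcal/mol between the separated, relaxed molecules of both sides. The path began from a single starting conformer.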